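`C[C:2]1=[CH:8][CH2:1][O:5][S@:6](=O)[CH2:3]1>>C[C:2]([CH:8]=[CH2:1])=[CH2:3].O=[S:6]=[O:5]`

`O=[S@@:6]1[CH2:3][CH:2]=[CH:8][CH2:1][O:5]1>>O=[S:6]=[O:5].[CH2:3]=[CH:2][CH:8]=[CH2:1]`

Each of the two reactions drawn here, read from left to right, is a retro-hetero-Diels-Alder loss of sulfur dioxide from a sultine to a diene.

One thing separates the two sultines: C2 carries a methyl group in the methyl member and a hydrogen atom in the hydrogen member. Each molecule is a ring of six atoms, running C1, O5, S6, C3, C2, C8 and back to C1, with a double bond between C2 and C8 and a second oxygen on sulfur, outside the ring. In both members C3-S6 and C1-O5 break, and no new bond forms between atoms that were apart. C3-C2 rises to a double bond, C8-C1 rises to a double bond, and C2-C8 drops to a single bond. O5-S6 gains double-bond character. C2 itself keeps all its neighbours; it stands next to C3, which loses its bond to sulfur. The products are sulfur dioxide and a diene: isoprene from the methyl member, butadiene from the hydrogen member.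

Either member's barrier starts from the reactant at its lowest located minimum; each structure is the one optimised at B3LYP-D3(BJ)/def2-SVP, whatever the level of its energy; all barriers here are electronic energies in the gas phase; at 1.0 kcal/mol or less a gap counts as too close to call.

At B3LYP-D3(BJ)/def2-SVP the calculation gives 19.4 kcal/mol for the methyl member and 21.5 kcal/mol for the hydrogen member, a gap of 2.1 kcal/mol with the methyl member as the lower.

The barriers at ωB97M-V/def2-TZVP are 23.3 kcal/mol for the methyl member and 26.0 kcal/mol for the hydrogen member; the gap is 2.7 kcal/mol, and the lower barrier is the methyl member's.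

From B3LYP-D3(BJ)/def2-SVP to ωB97M-V/def2-TZVP the methyl member's barrier moves by +3.9 kcal/mol and the hydrogen member's by +4.5 kcal/mol; taken as the hydrogen member's barrier less the methyl member's, the gap is +2.1 kcal/mol at B3LYP-D3(BJ)/def2-SVP and +2.7 kcal/mol at ωB97M-V/def2-TZVP, a move of 0.6 kcal/mol.

With 240 pairs of 221 reactions of this class counted, the same change of level moves a barrier by 5.6 kcal/mol in the median and a pair's gap by 0.4 kcal/mol, sizes without sign; eight of ten gaps move by 1.2 kcal/mol or less; the order that is called at B3LYP-D3(BJ)/def2-SVP, in 117 pairs, stands at ωB97M-V/def2-TZVP in 87, is turned round in 1 and is too close to call in 29; this pair is among those counted.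

Where a further pair of the class comes in, the gap at B3LYP-D3(BJ)/def2-SVP stands for the gap at ωB97M-V/def2-TZVP, give or take 1.2 kcal/mol in eight cases of ten; a single barrier is another matter: its median move, 5.6 kcal/mol, is at least twice the gap's, 0.4 kcal/mol; these numbers are on the change of level alone, not on how true either level is.

This pair's gap moves by 0.6 kcal/mol, within the 1.2 kcal/mol that eight of ten keep; the methyl member has the lower barrier at B3LYP-D3(BJ)/def2-SVP and at ωB97M-V/def2-TZVP alike: the order holds.

How often such an estimate holds was counted on some computed cases of the class; for further cases it may hold less often.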